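Start with what the forecaster could see, and what it could not. It had the structures, the bonds that change, the level of theory, the medium and the question. It had no number from the calculation, and the drawing says nothing of how high the barrier stands or how long the two bonds are at the saddle point. You stand where it stood, with the reaction as drawn: `C[S:6]Cc1ccccc1F.C[CH2:4][Cl:2]>>C[S@@+:6](Cc1ccccc1F)[CH2:4]C.[Cl-:2]`. As drawn, from left to right, this step is a bimolecular alkylation of a sulfide by an alkyl halide to a sulfonium salt. Partner A is `C[S:6]Cc1ccccc1F`, which bears S6, and partner B is `C[CH2:4][Cl:2]`, which bears Cl2 and C4.

What can you read off the drawing? S6 carries a methyl group and a benzylic methylene, and the ring behind that methylene bears a fluorine at the ortho position. C4 is a methylene that carries a methyl group and Cl2. Now count the changes: S6-C4 forms, C4-Cl2 breaks, and two neutral molecules become a cation and a chloride anion.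

What would somebody make of that with no computer at hand? The forecaster pictured the lone pair of S6 attacking C4 from the side opposite Cl2. The forecaster judged that the sulfide should be a moderately good nucleophile and the alkyl chloride a poor electrophile. It reasoned that a strong carbon-chlorine bond and an unwilling leaving group would make the step demanding. The forecaster thought that a primary carbon would offer easy approach, with the attached methyl group costing a small amount. It assumed that the ring fluorine would stand too remote from sulfur to weaken it by much. The forecaster thought that charge would arise from neutral partners and that the continuum would have real work to do. The forecaster concluded with one figure for the barrier above the encounter complex.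

And the geometry? The forecaster reasoned that both partial bonds would be stretched beyond their equilibrium values, and it guessed a length for each. It reasoned that bond making and bond breaking would be comparably advanced. It also thought that the charge-separated product would lie close to the reactants in stability. The forecaster concluded that the transition state would sit roughly midway along the path.

Now to the calculation. The level is M06-2X/def2-TZVP//B3LYP-D3(BJ)/ma-def2-SVP (with p functions on hydrogen) in a conductor-like polarizable continuum model of acetonitrile and the energies are given in free energy (low modes after Grimme, 1 M), unless something else is named; a barrier is counted from the complex of the two partners; the geometries were optimised in that medium too.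

How high is the climb? Start with a barrier of 13.5 kcal/mol in electronic energy above the separated molecules at B3LYP-D3(BJ)/ma-def2-SVP (with p functions on hydrogen) in a conductor-like polarizable continuum model of acetonitrile. Then comes a barrier of 27.3 kcal/mol in free energy (low modes after Grimme, 1 M) above the complex of the two partners at M06-2X/def2-TZVP//B3LYP-D3(BJ)/ma-def2-SVP (with p functions on hydrogen) in a conductor-like polarizable continuum model of acetonitrile. The blind forecast of 27.0 kcal/mol for the barrier in free energy (low modes after Grimme, 1 M) above the complex of the two partners at M06-2X/def2-TZVP//B3LYP-D3(BJ)/ma-def2-SVP (with p functions on hydrogen) in a conductor-like polarizable continuum model of acetonitrile came out 0.3 kcal/mol too low, which counts as a hit. The step as a whole comes to a reaction energy of -0.2 kcal/mol in free energy (low modes after Grimme, 1 M) between the minima at the two ends of the path at M06-2X/def2-TZVP//B3LYP-D3(BJ)/ma-def2-SVP (with p functions on hydrogen) in a conductor-like polarizable continuum model of acetonitrile.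

What does the saddle point look like? Take the bond to sulfur, where the optimised structure has S6-C4 at 2.52 Å at the transition state, against S6-C4 at 1.83 Å at the product end of the path. The blind forecast of 2.40 Å for S6-C4 at the transition state came out 0.12 Å too short, which counts as a hit. Turn to the bond to chlorine, which shows C4-Cl2 at 2.45 Å, against C4-Cl2 at 1.84 Å at the reactant end of the path. The blind forecast of 2.35 Å for C4-Cl2 at the transition state came out 0.10 Å too short, which counts as a hit.

What moves at that point? The structure has a single imaginary frequency of 373i cm-1. S6-C4 makes up 50% of the stretching of the two forming and breaking bonds in the imaginary mode, and C4-Cl2 makes up 50% of the stretching of the two forming and breaking bonds in the imaginary mode.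

Which partner pays for reaching that shape? The electronic distortion energy of partner A at B3LYP-D3(BJ)/ma-def2-SVP (with p functions on hydrogen) in a conductor-like polarizable continuum model of acetonitrile, 0.3 kcal/mol, is smaller than that of partner B, 25.8 kcal/mol. Against that stands an electronic interaction energy of -12.7 kcal/mol between the two distorted partners at the transition state at B3LYP-D3(BJ)/ma-def2-SVP (with p functions on hydrogen) in a conductor-like polarizable continuum model of acetonitrile.

Which way do the electrons go? Look at the frontier orbitals of the two partners. The gap from the HOMO of partner A to the LUMO of partner B at B3LYP-D3(BJ)/ma-def2-SVP (with p functions on hydrogen), 6.5 eV, is smaller than the gap from the HOMO of partner B to the LUMO of partner A at B3LYP-D3(BJ)/ma-def2-SVP (with p functions on hydrogen), 7.4 eV.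

Next you want to know how far the bonds and the charge have moved. The bond orders are of Wiberg's kind, in the IAO basis and the charges are IAO charges, at B3LYP-D3(BJ)/ma-def2-SVP (with p functions on hydrogen). Partner A has given up 0.30 e of charge at the transition state, and partner B has taken up 0.30 e of charge at the transition state. The saddle point has S6-C4 with a bond order of 0.38 at the transition state and C4-Cl2 with a bond order of 0.40. S6-C4 stands at 39% of its change in bond order, and C4-Cl2 stands at 59% of its change in bond order. On average the two forming and breaking bonds stand at 49% of their change in bond order, with a synchronicity of 0.80 at the transition state. Along the path the bonds change in one stage.

Where, then, does the saddle point stand on the path? The blind forecast that the transition state would be central holds: this is a central transition state.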